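`N/[C:3](=[N:6]\O)[C:9](=[O:5])[OH:4]`

Two bonds define this step: O4-N6 forms and C9-O4 breaks. In the reactant `N/[C:3](=[N:6]\O)[C:9](=[O:5])[OH:4]` the hydroxyl oxygen O4 sits on the carboxyl carbon C9, which also carries the carbonyl oxygen O5 and is joined to C3. C3 bears an amino group and is doubly bonded to N6, the nitrogen that already holds one hydroxyl group. In the product `N[C:3]([N:6](O)[OH:4])=[C:9]=[O:5]` the hydroxyl group of O4 has moved from C9 to N6, so N6 now carries two hydroxyl groups. C3-N6 drops to a single bond, and C9-C3 rises to a double bond. C9 is left with two neighbours, C3 and O5, each drawn with a double bond to it. The migrating oxygen leaves one end of the chain C9, C3, N6 and arrives at the other end. At the saddle point the reacting atoms O4, C9, C3 and N6 thus form a ring of four atoms.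

The saddle point and the minima on both sides of it were optimised at B3LYP-D3(BJ)/def2-SVP; every other level enters as a single point on those geometries. Two questions are open. How high is the barrier for this migration? By how much does that number move when the level is changed? The convention for the energies comes before any of them: the level is B3LYP-D3(BJ)/def2-SVP in the gas phase and the energies are given in electronic energy, unless something else is named; a barrier is counted from the minimum at the reactant end of the path.

The shifts are taken in turn, beginning with the dispersion term. The calculation gives this result: at B3LYP-D3(BJ)/def2-SVP, in electronic energy, the D3(BJ) dispersion term moves the barrier, counted from the minimum at the reactant end of the path, by 0.0 kcal/mol, which counts as about the same. Next comes the change to another level, where the calculation finds that going from B3LYP-D3(BJ)/def2-SVP to M06-2X/def2-TZVP//B3LYP-D3(BJ)/def2-SVP, in electronic energy in the gas phase, raises the barrier, counted from the minimum at the reactant end of the path, by 8.1 kcal/mol. For the remaining level the calculation finds that going from B3LYP-D3(BJ)/def2-SVP to ωB97M-V/def2-TZVP//B3LYP-D3(BJ)/def2-SVP, in electronic energy in the gas phase, raises the barrier, counted from the minimum at the reactant end of the path, by 3.2 kcal/mol.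

The barriers themselves come next. According to the calculations, the barrier in electronic energy above the minimum at the reactant end of the path in the gas phase, always with the saddle point and the minima on both sides as optimised at B3LYP-D3(BJ)/def2-SVP, comes to 97.8 kcal/mol at B3LYP-D3(BJ)/def2-SVP, 97.8 kcal/mol at B3LYP/def2-SVP, 105.9 kcal/mol at M06-2X/def2-TZVP and 101.0 kcal/mol at ωB97M-V/def2-TZVP.

What does the step cost between its two end points? At the geometry's own level the calculation gives a reaction energy of 80.6 kcal/mol in electronic energy between the minima at the two ends of the path at B3LYP-D3(BJ)/def2-SVP in the gas phase. With the dispersion term left out it gives a reaction energy of 80.5 kcal/mol in electronic energy between the minima at the two ends of the path at B3LYP/def2-SVP//B3LYP-D3(BJ)/def2-SVP in the gas phase. The next level yields a reaction energy of 78.8 kcal/mol in electronic energy between the minima at the two ends of the path at M06-2X/def2-TZVP//B3LYP-D3(BJ)/def2-SVP in the gas phase. The remaining level yields a reaction energy of 78.0 kcal/mol in electronic energy between the minima at the two ends of the path at ωB97M-V/def2-TZVP//B3LYP-D3(BJ)/def2-SVP in the gas phase.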